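`Cl/[CH:1]=[CH:8]\[CH:4]=[CH2:2].N#C[C:9]#[CH:3]>>N#C[C:9]1=[CH:3][C@@H:1](Cl)[CH:8]=[CH:4][CH2:2]1`

`CO/[CH:1]=[CH:8]\[CH:4]=[CH2:2].N#C[C:9]#[CH:3]>>CO[C@@H:1]1[CH:8]=[CH:4][CH2:2][C:9](C#N)=[CH:3]1`

The two reactions drawn here belong to one class: read from left to right, each is a Diels-Alder reaction with an alkyne as the dienophile.

The single change between the two structures is the group on C1: a chlorine atom in the chloro member, and a methoxy group, attached through its oxygen, in the methoxy member. The rest of the drawing is common to both. The diene is an open chain of four carbons, with double bonds C8-C1 and C2-C4 joined through the single bond C4-C8; C2 is a terminal methylene end. The dienophile is the same molecule in both reactions, an alkyne whose triple bond C9-C3 carries a cyano group on C9 and a hydrogen on C3. Two new bonds form, C2-C9 and C1-C3, and no bond breaks. C8-C1 and C2-C4 drop to single bonds, C4-C8 rises to a double bond, and C9-C3 is a double bond in the product. The changed group sits directly on a reacting atom: C1 is one end of the diene and takes the new bond C1-C3. Each product is a six-membered ring of C1, C8, C4, C2, C9 and C3, with double bonds C4-C8 and C9-C3. In it, C1 is a saturated stereocentre bearing a hydrogen and the chlorine atom or methoxy group, C2 is a ring methylene, and C9 keeps the cyano group.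

The energies in both media rest on the geometries optimised in the gas phase; the kind of energy and the level stay the same throughout: electronic energy, at B3LYP-D3(BJ)/def2-SVP; either member's barrier starts from the separated molecules; gaps of 1.0 kcal/mol or less are left uncalled.

The chloro member comes to a barrier of 19.9 kcal/mol in the gas phase, the methoxy member to one of 16.2 kcal/mol: the two lie 3.7 kcal/mol apart, and the methoxy member has the lower barrier.

In a conductor-like polarizable continuum model of toluene one finds a barrier of 19.6 kcal/mol for the chloro member and of 16.2 kcal/mol for the methoxy member: the methoxy member has the lower one, by 3.4 kcal/mol.

Set against the gas phase, the conductor-like model of toluene moves the chloro member's barrier by -0.3 kcal/mol and the methoxy member's by 0.0 kcal/mol; with its sign, as the methoxy member's barrier less the chloro member's, the gap reads -3.7 kcal/mol and then -3.4 kcal/mol: a move of 0.3 kcal/mol.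

For the 66 pairs counted in this class, which 88 reactions make up, the sizes of the moves have these medians: 0.6 kcal/mol for a barrier, 0.2 kcal/mol for a gap; for eight of ten gaps the move is 0.4 kcal/mol or less; counted over the 43 pairs whose gap is called in the gas phase: the same order in the conductor-like model of toluene in 42, the other order in none, too close to call in 1; this pair is among those counted.

If a further pair of this class is in question, the gap in the conductor-like model of toluene is estimated as the gap in the gas phase, plus or minus 0.4 kcal/mol in eight cases of ten; the barriers themselves move at least twice as far: 0.6 kcal/mol in the median against 0.2 kcal/mol; these numbers leave aside how near the continuum model comes to the truth.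

Worked on this pair: a move of 0.3 kcal/mol, within the 0.4 kcal/mol that eight of ten keep; the methoxy member has the lower barrier in the gas phase and in the conductor-like model of toluene alike: the order holds.

How often such an estimate holds was counted on some computed cases of the class; for further cases it may hold less often.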